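`N#Cc1ccc([C@H:5]2[CH:6]=[CH:4][O:8]2)cc1>>N#Cc1ccc(/[CH:5]=[CH:6]/[CH:4]=[O:8])cc1`

`C[Si](C)(C)[C@H:5]1[CH:6]=[CH:4][O:8]1>>C[Si](C)(C)/[CH:5]=[CH:6]/[CH:4]=[O:8]`

Taken from left to right as drawn, the one reaction is a four-electron ring opening of a 2H-oxete and so is the other.

The single change between the two structures is the group on C5: a 4-cyanophenyl group in the 4-cyanophenyl member, a trimethylsilyl group in the trimethylsilyl member. The left-hand side of each reaction is a four-membered ring of C5, C6, C4 and O8, with a double bond between C4 and C6 and with O8 joined to both C4 and C5. The right-hand side of each is an open chain of the same four atoms, with C4 and O8 forming an aldehyde at one end. In both reactions O8-C5 breaks. C6-C5 rises to a double bond and O8-C4 rises to a double bond, while C4-C6 drops to a single bond. On both sides the varied group stands directly on C5, an atom whose bonds change: on the left-hand side C5 is the ring carbon joined to O8, and on the right-hand side it is the carbon at the alkene end of the chain. The 4-cyanophenyl group is attached there through a carbon of its benzene ring, with the cyano group further off at the opposite position of that ring. The trimethylsilyl group is attached there through its silicon atom.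

Lower means more negative or less positive, and a lower member is named only where the two differ by more than 1.0 kcal/mol; one definition serves both members: right-hand side less left-hand side, taken between the reactant and the product, each at its lowest located minimum; the level B3LYP-D3(BJ)/def2-SVP and electronic energy are common to the four reaction energies; the structures of reactants and products were optimised once, in the gas phase, and both media use them.

The 4-cyanophenyl member's reaction energy in the gas phase amounts to -33.1 kcal/mol, the trimethylsilyl member's to -30.5 kcal/mol; the 4-cyanophenyl member's reaction energy is the lower of the two, by 2.6 kcal/mol.

In a conductor-like polarizable continuum model of toluene the 4-cyanophenyl member shows a reaction energy of -34.2 kcal/mol, the trimethylsilyl member one of -31.2 kcal/mol, so that the 4-cyanophenyl member lies 3.0 kcal/mol lower.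

The difference, the trimethylsilyl member's reaction energy less the 4-cyanophenyl member's, is itself a reaction energy: that of a formal exchange, the trimethylsilyl member's reaction run forwards and the 4-cyanophenyl member's run backwards.

The step from the gas phase to the conductor-like model of toluene changes the reaction energy of the 4-cyanophenyl member by -1.1 kcal/mol and that of the trimethylsilyl member by -0.7 kcal/mol: the difference goes from +2.6 kcal/mol to +3.0 kcal/mol, a change of 0.4 kcal/mol.

In this class, where 368 pairs of 264 reactions are counted, the median sizes are 0.5 kcal/mol for the shift of a reaction energy and 0.3 kcal/mol for the change of a difference; in eight pairs out of ten the change stays at 0.6 kcal/mol or less; ranking is possible in the gas phase for 303 pairs: in the conductor-like model of toluene the ranking comes out the same in 295, opposite in none, too close to call in 8; that count includes this pair.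

Looking ahead to the next pair of this class, take the difference as it stands in the gas phase and use that value in the conductor-like model of toluene: eight pairs out of ten stay within 0.6 kcal/mol; the lower member stays the lower in 295 of 303 pairs that can be ranked; one reaction energy alone shifts by 0.5 kcal/mol in the median, more than the 0.3 kcal/mol of a difference but short of double; the counts compare one setting with the other and give no verdict on the continuum model.

This pair: a change of 0.4 kcal/mol in the difference, within the 0.6 kcal/mol that covers eight pairs in ten; and the 4-cyanophenyl member keeps the lower reaction energy from the gas phase to the conductor-like model of toluene.

How often such an estimate holds was counted on some computed cases of the class; for further cases it may hold less often.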